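Start with the groups, straight from the drawing: `C[Si](C)(C)C[C@@H:7]1[CH2:9][O:2][C:4]1=O>>C[Si](C)(C)C[CH:7]=[C:4]=O.[CH2:9]=[O:2]`. The step drawn here, read from left to right, is a [2+2] cycloreversion of a beta-lactone to a ketene and a carbonyl compound. The reactant, `C[Si](C)(C)C[C@@H:7]1[CH2:9][O:2][C:4]1=O`, is a four-membered lactone ring with one substituent, a trimethylsilylmethyl group. That group stands on C7, with a methylene between C7 and the silicon, and C7 also carries one hydrogen and is drawn as a stereocentre. C4 is the carbonyl carbon of the lactone, O2 is the ring oxygen bonded to it, and C9 is a plain methylene with no substituent. Two molecules stand on the product side. The ketene `C[Si](C)(C)C[CH:7]=[C:4]=O` holds C7 and C4, and the carbonyl compound `[CH2:9]=[O:2]`, which is formaldehyde, holds C9 and O2. Note for later: C7 is no stereocentre in the ketene, and C4 is drawn there with two double bonds, one to C7 and one to its oxygen. Two bonds of the ring break, C7-C9 and O2-C4. The product side has no bond between atoms that were unconnected in the reactant, so what is new there is bond order. C7-C4 rises to a double bond. C9-O2 rises to a double bond as well. The two reaction energies told here are taken between the separate, relaxed molecules of the two sides, as the product side's energy less the reactant side's; the class is one in which one molecule becomes two; everything here is at B3LYP-D3(BJ)/def2-SVP in the gas phase, the geometries and harmonic frequencies too. The electronic reaction energy of this step, 39.2 kcal/mol, becomes 33.1 kcal/mol with zero-point energy: the correction amounts to -6.1 kcal/mol. Zero-point energy is what vibrations hold even at absolute zero; where one molecule splits, some of its vibrations turn into translation and rotation of the two parts, which takes from the product side's zero-point energy. Over all 8,144 computed steps in which one molecule becomes two, whatever their class, none larger than 24 non-hydrogen atoms, around a median of -3.8 kcal/mol, four in five of the corrections lie from -5.0 kcal/mol to -2.4 kcal/mol; for any such step of a class not counted here: take 3.8 kcal/mol off its electronic reaction energy; margin 1.4 kcal/mol. In this one class 167 steps are counted: median correction -5.1 kcal/mol, four fifths of them between -5.8 kcal/mol and -4.6 kcal/mol; the step told here stands under that range. The finer rule puts the reaction energy with zero-point energy of a further step of the class at its electronic reaction energy less 5.1 kcal/mol, margin 0.7 kcal/mol, as far as that range reaches from the median; such a margin covers the correction alone and says nothing of how accurate either reaction energy is. The coarser rule, worked on this step, gives 35.4 kcal/mol where the calculation has 33.1 kcal/mol: 2.3 kcal/mol apart, outside the coarser rule's margin of 1.4 kcal/mol. The class's rule on this step: 39.2 kcal/mol less 5.1 kcal/mol gives 34.1 kcal/mol, 1.0 kcal/mol from the computed 33.1 kcal/mol, outside the class's margin of 0.7 kcal/mol; the nearer estimate is the class's.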